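How far does the barrier of this step shift from one level of theory to another, when the structures stay as they are?

Look at the step as drawn: `O=C1CC[N+:6](=[CH2:1])[N-:9]1.CC(=O)N[C:5](C)=[CH2:3]>>CC(=O)N[C@:5]1(C)[N:9]2C(=O)CC[N:6]2[CH2:1][CH2:3]1`. On the left, C1 is a methylene end, double-bonded to N6. N6 carries the positive formal charge and belongs to a five-membered ring. Its neighbour in that ring, N9, carries the negative formal charge and is bonded to the ring's carbonyl carbon; two methylene groups complete the ring. In the other partner, C3 is a second methylene end. C5, at the other end of that double bond, bears a methyl group and the nitrogen of an acetamide group.

Two bonds form: C1-C3 and N9-C5. C1-N6 drops to a single bond, and C3-C5 drops to a single bond. In the product, C5, N9, N6, C1 and C3 make up a new five-membered ring. The step drawn here, read from left to right, is a 1,3-dipolar cycloaddition of an azomethine imine to an alkene.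

The saddle point of this step has the exo shape. It and the minima on both sides were optimised at B3LYP-D3(BJ)/def2-SVP in the gas phase, and every other level here is a single point on those structures. What does the dispersion term do to the barrier? What does going to ωB97X-D/6-311+G(d,p) do to it? And how high is the barrier at each level?

Here the level is B3LYP-D3(BJ)/def2-SVP in the gas phase, energies are told in electronic energy and a barrier is measured from the complex of the two partners, save where something else is named. Begin with the dispersion term: at B3LYP-D3(BJ)/def2-SVP, in electronic energy, the D3(BJ) dispersion term lowers the barrier, counted from the complex of the two partners, by 2.7 kcal/mol. Now turn to a different functional and a different basis set: going from B3LYP-D3(BJ)/def2-SVP to ωB97X-D/6-311+G(d,p)//B3LYP-D3(BJ)/def2-SVP, in electronic energy in the gas phase, raises the barrier, counted from the complex of the two partners, by 3.5 kcal/mol.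

Now the barriers themselves. Level after level on the same structures (the saddle point and the minima on both sides, from B3LYP-D3(BJ)/def2-SVP), the barrier in electronic energy above the complex of the two partners in the gas phase reads 11.6 kcal/mol at B3LYP-D3(BJ)/def2-SVP, 14.3 kcal/mol at B3LYP/def2-SVP and 15.1 kcal/mol at ωB97X-D/6-311+G(d,p).

Last come the reaction energies, in the same order of levels. The calculation assigns the step a -25.1 kcal/mol reaction energy between the minima at the two ends of the path, in electronic energy at B3LYP-D3(BJ)/def2-SVP in the gas phase. Next comes a -23.6 kcal/mol reaction energy between the minima at the two ends of the path, in electronic energy at B3LYP/def2-SVP//B3LYP-D3(BJ)/def2-SVP in the gas phase. Then comes a -30.1 kcal/mol reaction energy between the minima at the two ends of the path, in electronic energy at ωB97X-D/6-311+G(d,p)//B3LYP-D3(BJ)/def2-SVP in the gas phase. Endo and exo go by the alkene's methyl group here, and not by its amide group.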